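The step `O=[C:6]=[CH:1]/[CH:8]=[CH:5]\[CH:2]=[CH:7]\OC(F)(F)F>>O=[C:6]1[CH:1]=[CH:8][CH:5]=[CH:2][C@H:7]1OC(F)(F)F` starts from an open chain with two different ends. At one end, C6 is the central carbon of the ketene unit: it carries the oxygen and is doubly bonded to C1. At the other end, C7 carries one hydrogen and the trifluoromethoxy group, and it is doubly bonded to C2. Between these ends lie C1, C8, C5 and C2, each with one hydrogen and no other substituent. The step drawn here, read from left to right, is a six-electron ring closure of a dienylketene to a cyclohexa-2,4-dienone.

A new bond between C6 and C7 closes a six-membered ring made of C6, C1, C8, C5, C2 and C7. C6-C7 is the one bond that forms, and no bond breaks. C1-C8 and C5-C2 rise to double bonds, while C6-C1, C8-C5 and C2-C7 drop to single bonds. In the product, C6 is a ring ketone carbon, and C7 is a saturated ring carbon holding the hydrogen and the trifluoromethoxy group. Six bonds therefore change in this one step. How long is the new bond at the transition state? How far have the bonds of the chain moved there? Do the charges on the two carbons that meet change on the way?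

The optimised structures have C6-C7 at 2.20 Å at the transition state and C6-C7 at 1.55 Å at the product end of the path. Charges are IAO charges and bond orders are Wiberg bond orders in the IAO basis, at B3LYP-D3(BJ)/def2-SVP. The new bond reaches a C6-C7 bond order of 0.27 at the transition state, and C6-C7 has made 28% of its change in bond order. Along the chain, the two bonds drawn single stand at a C1-C8 bond order of 1.30 and a C5-C2 bond order of 1.29. The three bonds drawn double stand at a C6-C1 bond order of 1.44, a C8-C5 bond order of 1.53 and a C2-C7 bond order of 1.51. For the two carbons that meet, the calculation starts from C6 with a charge of 0.44 e at the reactant end of the path and C7 with a charge of 0.04 e. Next come C6 with a charge of 0.39 e at the transition state and C7 with a charge of -0.01 e. The transition state is early, and the path runs in one stage.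

How high is the climb to this point, and where does the path end? Energies are given in free energy (low modes after Grimme, 1 atm) at M06-2X/def2-TZVP//B3LYP-D3(BJ)/def2-SVP in the gas phase, unless something else is named, and a barrier is counted from the minimum at the reactant end of the path. In the calculation, the step has a 13.2 kcal/mol barrier in free energy (low modes after Grimme, 1 atm) above the minimum at the reactant end of the path at M06-2X/def2-TZVP//B3LYP-D3(BJ)/def2-SVP in the gas phase. The computed path ends with a reaction energy of -17.8 kcal/mol in free energy (low modes after Grimme, 1 atm) between the minima at the two ends of the path at M06-2X/def2-TZVP//B3LYP-D3(BJ)/def2-SVP in the gas phase.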